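`[CH3:9][OH:7].COc1cccc(C[CH:8]=[O:6])c1>>[CH2:9]=[O:7].COc1cccc(C[CH2:8][OH:6])c1`

`[CH3:9][OH:7].FC[CH:8]=[O:6]>>[CH2:9]=[O:7].FC[CH2:8][OH:6]`

The two reactions drawn here belong to one class: read from left to right, each is an uncatalysed transfer of two hydrogens from an alcohol to a carbonyl group.

Swap one group and one structure becomes the other: the carbon next to the aldehyde carbon C8 carries a 3-methoxyphenyl ring in the 3-methoxyphenyl member and a fluorine atom in the fluoro member. That carbon is a methylene in both aldehydes and takes no part in the bond changes, so the group sits one carbon away from C8, a reacting atom, and on no reacting atom itself. The ring's methoxy group stands meta to the methylene link. Everything else is shared. Methanol is the alcohol in both reactions: its carbon C9 holds H9, and its oxygen O7 holds H7. The aldehyde's carbon C8 is double-bonded to O6. Two bonds form and two break. H9 passes from carbon to carbon: H9-C9 breaks and H9-C8 forms. H7 passes from oxygen to oxygen: O7-H7 breaks and H7-O6 forms. C8-O6 drops to a single bond, and C9-O7 rises to a double bond. Methanol ends as formaldehyde in both members. The aldehyde ends as a primary alcohol, with O6 now a hydroxyl on C8: an ethanol bearing the 3-methoxyphenyl ring in the 3-methoxyphenyl member, and an ethanol bearing fluorine in the fluoro member.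

The barriers are given in electronic energy, all of them at B3LYP-D3(BJ)/def2-SVP; for either member a barrier is the height above the separated molecules; gaps of 1.0 kcal/mol or less are left uncalled; each structure is the one optimised in the gas phase, with the solvent model added by a single-point calculation.

The 3-methoxyphenyl member's barrier stands at 21.3 kcal/mol and the fluoro member's at 19.6 kcal/mol in the gas phase; between the two lies a gap of 1.7 kcal/mol, the fluoro member being the lower.

For the 3-methoxyphenyl member the barrier in a conductor-like polarizable continuum model of acetonitrile is 23.1 kcal/mol, for the fluoro member it is 21.8 kcal/mol, a gap of 1.3 kcal/mol with the fluoro member as the lower.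

From the gas phase to the conductor-like model of acetonitrile the 3-methoxyphenyl member's barrier moves by +1.8 kcal/mol and the fluoro member's by +2.2 kcal/mol; the gap between the two, counted as the fluoro member's barrier less the 3-methoxyphenyl member's, changes from -1.7 kcal/mol to -1.3 kcal/mol, by 0.4 kcal/mol.

For the 250 pairs counted in this class, which 226 reactions make up, the sizes of the moves have these medians: 2.4 kcal/mol for a barrier, 0.4 kcal/mol for a gap; for eight of ten gaps the move is 0.9 kcal/mol or less; 136 of the pairs have a gap that is called in the gas phase: in the conductor-like model of acetonitrile the order is kept in 111 of these, turned round in none and too close to call in 25; this pair is one of those counted.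

Turning to a further pair of the class, the gap in the conductor-like model of acetonitrile is usually found within 0.9 kcal/mol of the gap in the gas phase; a single barrier is another matter: its median move, 2.4 kcal/mol, is at least twice the gap's, 0.4 kcal/mol; none of these numbers says how accurate the continuum model is.

This pair's own move of the gap, 0.4 kcal/mol, lies within the 0.9 kcal/mol that covers eight cases of ten; the fluoro member has the lower barrier in the gas phase and in the conductor-like model of acetonitrile alike: the order holds.

How often such an estimate holds was counted on some computed cases of the class; for further cases it may hold less often.

With the geometries unchanged, a better level, ωB97M-V/def2-TZVP, gives gas-phase barriers of 30.0 kcal/mol for the 3-methoxyphenyl member and 29.0 kcal/mol for the fluoro member.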